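`[CH2:8]=[NH+:3][CH2-:1].COC(OC)/[CH:2]=[CH:5]/C`

Both alkenes carry a methyl group on C5 and differ in the group on C2. In `COC(OC)/[CH:2]=[CH:5]/C`, C2 bears the dimethoxymethyl group, a saturated carbon with two methoxy groups on it. In `CC(C)(C)O/[CH:2]=[CH:5]/C`, C2 bears the tert-butoxy group through its oxygen. The partner in both reactions is `[CH2:8]=[NH+:3][CH2-:1]`, with C1 and C8 on either side of N3.

Which bonds are made? The dimethoxymethyl member runs as `[CH2:8]=[NH+:3][CH2-:1].COC(OC)/[CH:2]=[CH:5]/C>>COC(OC)[C@H:2]1[CH2:1][NH:3][CH2:8][C@@H:5]1C`, and the tert-butoxy member as `[CH2:8]=[NH+:3][CH2-:1].CC(C)(C)O/[CH:2]=[CH:5]/C>>CC(C)(C)O[C@H:2]1[CH2:1][NH:3][CH2:8][C@@H:5]1C`. C8-C5 forms at the carbon with the methyl group, and C1-C2 forms at the carbon with the varied group. C1, N3, C8, C5 and C2 close into a ring of five atoms. The group that was changed stands on an atom that gains a bond.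

What might that change do to the barrier? One would expect the dimethoxymethyl group to behave as a saturated substituent with some inductive pull, and it should neither polarize the double bond strongly nor stabilize charge at C2 or C5. The forecaster reasoned that the tert-butoxy oxygen would push electron density onto C5 to meet the iminium carbon C8. The same oxygen was expected to stabilize positive character at C2 for its meeting with the carbanion end C1. The forecaster concluded that the tert-butoxy member should have the lower barrier, and it also guessed the size of the gap.

Unless the sentence names something else, read every energy as electronic energy at ωB97M-V/def2-TZVP on geometries from B3LYP-D3(BJ)/def2-SVP in the gas phase and every barrier as measured from the separated molecules. The blind forecast that the tert-butoxy member would have the lower barrier does not hold: the barrier in electronic energy above the separated molecules at ωB97M-V/def2-TZVP//B3LYP-D3(BJ)/def2-SVP in the gas phase for the tert-butoxy member, 2.3 kcal/mol, is higher than that for the dimethoxymethyl member, -0.6 kcal/mol. As to the gap, the blind forecast of 3.0 kcal/mol for the gap by which the tert-butoxy member would lie below the other, both barriers taken in electronic energy above the separated molecules at ωB97M-V/def2-TZVP//B3LYP-D3(BJ)/def2-SVP in the gas phase, came out 5.9 kcal/mol too large.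

How far apart do the two members stand? In the calculation, the barrier in electronic energy above the separated molecules at ωB97M-V/def2-TZVP//B3LYP-D3(BJ)/def2-SVP in the gas phase of the tert-butoxy member lies 2.9 kcal/mol above that of the dimethoxymethyl member. Energies taken on the geometries' own footing sit beside this: the barrier in electronic energy above the separated molecules at B3LYP-D3(BJ)/def2-SVP in the gas phase for the dimethoxymethyl member, -3.2 kcal/mol, is lower than that for the tert-butoxy member, 0.1 kcal/mol.

The transition states come next. Charges are IAO charges and bond orders are Wiberg bond orders in the IAO basis, at B3LYP-D3(BJ)/def2-SVP. Taking the two new bonds against each other, at the transition state of the dimethoxymethyl member, C8-C5 and C1-C2 are about equally far along, and C8-C5 and C1-C2 are about equally far along at the transition state of the tert-butoxy member. How far have they come? The two forming bonds have made 21% of their change in bond order on average at the transition state of the dimethoxymethyl member, and the two forming bonds have made 26% of their change in bond order on average at the transition state of the tert-butoxy member. On the position along the path, the transition state is early in both members. The two members are about the same in the charge on C8 and the synchronicity, all at the transition state.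

Where does the step end? The products are `COC(OC)[C@H]1CNC[C@@H]1C` and `C[C@H]1CNC[C@@H]1OC(C)(C)C`. The reaction energy in electronic energy between the separate, relaxed molecules of the two sides at ωB97M-V/def2-TZVP//B3LYP-D3(BJ)/def2-SVP in the gas phase for the dimethoxymethyl member, -71.8 kcal/mol, and that for the tert-butoxy member, -71.3 kcal/mol, are about the same.

What do the two alkene carbons carry at the transition state? At C2, which bears the varied group, the charge on C2 at the transition state of the dimethoxymethyl member, -0.21 e, is more negative than that at the transition state of the tert-butoxy member, 0.01 e. At C5, which bears the methyl group, the charge on C5 at the transition state of the tert-butoxy member, -0.18 e, is more negative than that at the transition state of the dimethoxymethyl member, -0.13 e.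

Which charge goes with the barrier in this pair?

In this pair the lower barrier in electronic energy above the separated molecules at ωB97M-V/def2-TZVP//B3LYP-D3(BJ)/def2-SVP in the gas phase goes with the less negative charge on C5 at the transition state.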